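One group is swapped on the alkyne. The methoxy member is `[CH:3]#[C:1]OC`, with the methoxy oxygen bonded straight to C1, and the dimethoxymethyl member is `[CH:3]#[C:1]C(OC)OC`, where C1 is bonded to a carbon that holds two methoxy groups. Nothing else differs. C3 carries a hydrogen in both, and the partner in both is `O=[C:7]=[C:8](F)F`, where C7 carries the oxygen and C8 the two fluorines. Drawn for the methoxy member, the reaction is `O=[C:7]=[C:8](F)F.CO[C:1]#[CH:3]>>CO[C:1]1=[CH:3][C:8](F)(F)[C:7]1=O`. The drawn product holds a four-membered ring. Two bonds form, C7-C1 and C8-C3. C1-C3 is drawn triple in the alkyne and double in the product, and C8-C7 is drawn double in the partner and single in the product. The swapped group therefore sits right on C1, an atom that gains a bond.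

What does the swap do to the barrier? Does it touch the bond at C1, the bond at C3, or both? What happens to the charges on the reacting carbons, and where does the step end?

For the energies, the level is ωB97M-V/def2-TZVP//B3LYP-D3(BJ)/def2-SVP in the gas phase, the energies are given in electronic energy and a barrier is counted from the separated molecules, unless something else is named. Turning to the barrier itself, from the methoxy member to the dimethoxymethyl member the barrier in electronic energy above the separated molecules at ωB97M-V/def2-TZVP//B3LYP-D3(BJ)/def2-SVP in the gas phase goes up by 1.5 kcal/mol, from 6.8 kcal/mol to 8.3 kcal/mol. A second reading of the two barriers stands beside it: the barrier in electronic energy above the separated molecules at B3LYP-D3(BJ)/def2-SVP in the gas phase for the methoxy member, 2.8 kcal/mol, and that for the dimethoxymethyl member, 3.2 kcal/mol, are about the same.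

Now the two transition states, where bond orders are Wiberg bond orders in the IAO basis and charges are IAO charges, at B3LYP-D3(BJ)/def2-SVP. Start with C7-C1, the bond at the carbon that carries the swapped group, and with the carbon across from C3. The two members are about the same in the C7-C1 distance and the charge on C8, all at the transition state. Then comes C8-C3, at the other end of the alkyne: C8-C3 at the transition state of the methoxy member, 2.71 Å, is shorter than that bond at the transition state of the dimethoxymethyl member, 2.81 Å. Which of the two new bonds has come further in each member? C7-C1 is further along than C8-C3 at the transition state of the methoxy member, and at the transition state of the dimethoxymethyl member, C8-C3 is less advanced than C7-C1. And where on the path do these structures stand? In the calculation, the transition state is early in both members.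

The charges come next, beginning at C1, where the group sits: the charge on C1 at the transition state of the dimethoxymethyl member, -0.01 e, is more negative than that at the transition state of the methoxy member, 0.22 e. At the neighbouring alkyne carbon, the charge on C3 at the transition state of the dimethoxymethyl member, -0.13 e, is more positive than that at the transition state of the methoxy member, -0.22 e. On the partner's side, the charge on C7 at the transition state of the dimethoxymethyl member, 0.28 e, is more positive than that at the transition state of the methoxy member, 0.24 e.

Where does each reaction end? The computed answer is that the reaction energy in electronic energy between the separate, relaxed molecules of the two sides at ωB97M-V/def2-TZVP//B3LYP-D3(BJ)/def2-SVP in the gas phase for the dimethoxymethyl member, -73.8 kcal/mol, is higher than that for the methoxy member, -84.4 kcal/mol.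

Does the C8-C3 distance at the transition state go along with the barrier here?

In this pair the lower barrier in electronic energy above the separated molecules at ωB97M-V/def2-TZVP//B3LYP-D3(BJ)/def2-SVP in the gas phase goes with the shorter C8-C3 distance at the transition state.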